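`FC(F)(F)[C:9](=[NH:1])[O:7][CH2:6]/[CH:3]=[CH:2]\c1ccoc1`

Six reacting atoms, N1, C9, O7, C6, C3 and C2, make up the ring in which the bonds change at the saddle point of the step `FC(F)(F)[C:9](=[NH:1])[O:7][CH2:6]/[CH:3]=[CH:2]\c1ccoc1>>FC(F)(F)[C:9]([NH:1][C@@H:2](c1ccoc1)[CH:3]=[CH2:6])=[O:7]`. At the saddle point that ring is a chair. The step drawn here, read from left to right, is a [3,3]-sigmatropic rearrangement of an allylic imidate to an amide (the Overman type). In the reactant, C9 carries the trifluoromethyl group, a double bond to N1 and a single bond to O7. O7 is joined to the methylene carbon C6, itself bonded to C3, and C3 is doubly bonded to C2, which bears the furan ring. Reading across to the product, N1-C2 forms and O7-C6 breaks. C9-O7 rises to a double bond, and N1-C9 drops to a single bond. C6-C3 rises to a double bond, and C3-C2 drops to a single bond.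

The saddle point and the minima on both sides were optimised at B3LYP-D3(BJ)/def2-SVP in the gas phase. Every other level named below is a single point on those structures. How high is the barrier on these structures? What does each of the other levels give for it, and for the reaction energy? How far does each barrier lie from the value at the level of the optimisation?

Unless something else is named, an energy here is an electronic energy at B3LYP-D3(BJ)/def2-SVP in the gas phase and a barrier is counted from the reactant at its lowest located minimum. The calculation finds for this step a barrier that comes to 32.9 kcal/mol above the reactant at its lowest located minimum, in electronic energy at B3LYP-D3(BJ)/def2-SVP in the gas phase. Of the two single points that share a basis set, the first returns a barrier that comes to 36.4 kcal/mol above the reactant at its lowest located minimum, in electronic energy at B3LYP/6-31G(d)//B3LYP-D3(BJ)/def2-SVP in the gas phase. The second returns a barrier that comes to 31.5 kcal/mol above the reactant at its lowest located minimum, in electronic energy at B3LYP-D3(BJ)/6-31G(d)//B3LYP-D3(BJ)/def2-SVP in the gas phase. Another functional with another basis set gives a barrier that comes to 35.6 kcal/mol above the reactant at its lowest located minimum, in electronic energy at PBE0-D3(BJ)/def2-TZVP//B3LYP-D3(BJ)/def2-SVP in the gas phase. Two single points with one further functional close the series. The first of them yields a barrier that comes to 36.6 kcal/mol above the reactant at its lowest located minimum, in electronic energy at ωB97X-D/6-311+G(d,p)//B3LYP-D3(BJ)/def2-SVP in the gas phase. The second yields a barrier that comes to 40.1 kcal/mol above the reactant at its lowest located minimum, in electronic energy at ωB97X-D/def2-SVP//B3LYP-D3(BJ)/def2-SVP in the gas phase.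

Now the reaction energies, taken from the same minima. The level of the optimisation gives a reaction energy that comes to -14.6 kcal/mol between the reactant and the product, each at its lowest located minimum, in electronic energy at B3LYP-D3(BJ)/def2-SVP in the gas phase. The first single point has a reaction energy that comes to -11.6 kcal/mol between the reactant and the product, each at its lowest located minimum, in electronic energy at B3LYP/6-31G(d)//B3LYP-D3(BJ)/def2-SVP in the gas phase. The second has a reaction energy that comes to -12.4 kcal/mol between the reactant and the product, each at its lowest located minimum, in electronic energy at B3LYP-D3(BJ)/6-31G(d)//B3LYP-D3(BJ)/def2-SVP in the gas phase. Next in the series stands a reaction energy that comes to -15.0 kcal/mol between the reactant and the product, each at its lowest located minimum, in electronic energy at PBE0-D3(BJ)/def2-TZVP//B3LYP-D3(BJ)/def2-SVP in the gas phase. The two remaining single points have a reaction energy that comes to -16.6 kcal/mol between the reactant and the product, each at its lowest located minimum, in electronic energy at ωB97X-D/6-311+G(d,p)//B3LYP-D3(BJ)/def2-SVP in the gas phase, and a reaction energy that comes to -16.8 kcal/mol between the reactant and the product, each at its lowest located minimum, in electronic energy at ωB97X-D/def2-SVP//B3LYP-D3(BJ)/def2-SVP in the gas phase.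

How far, then, does each barrier lie from the one at the level of the optimisation? Taking the levels in the same order, with B3LYP-D3(BJ)/def2-SVP as the reference, B3LYP/6-31G(d)//B3LYP-D3(BJ)/def2-SVP gives a barrier, counted from the reactant at its lowest located minimum, that is 3.5 kcal/mol higher, in electronic energy in the gas phase. For the second level on that basis set, with B3LYP-D3(BJ)/def2-SVP as the reference, B3LYP-D3(BJ)/6-31G(d)//B3LYP-D3(BJ)/def2-SVP gives a barrier, counted from the reactant at its lowest located minimum, that is 1.4 kcal/mol lower, in electronic energy in the gas phase. Turning to the next functional, with B3LYP-D3(BJ)/def2-SVP as the reference, PBE0-D3(BJ)/def2-TZVP//B3LYP-D3(BJ)/def2-SVP gives a barrier, counted from the reactant at its lowest located minimum, that is 2.7 kcal/mol higher, in electronic energy in the gas phase. For the pair that closes the series, with B3LYP-D3(BJ)/def2-SVP as the reference, ωB97X-D/6-311+G(d,p)//B3LYP-D3(BJ)/def2-SVP gives a barrier, counted from the reactant at its lowest located minimum, that is 3.7 kcal/mol higher, in electronic energy in the gas phase. The other member of the pair completes the account: with B3LYP-D3(BJ)/def2-SVP as the reference, ωB97X-D/def2-SVP//B3LYP-D3(BJ)/def2-SVP gives a barrier, counted from the reactant at its lowest located minimum, that is 7.2 kcal/mol higher, in electronic energy in the gas phase.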